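A: What exactly changes in this step, atom by atom?

B: Start with the groups on the drawing, `COC[C:5]([N-:7][N+:2]#[C:8]C)=[O:6]>>COC[c:5]1[n:7][n:2][c:8](C)[o:6]1`. A methyl group sits on C8, and a methoxymethyl group sits on C5, next to O6. As drawn, from left to right, this step is a ring closure of an N-acyl nitrile imine to a 1,3,4-oxadiazole. On the left stands an open chain: C8 is triply bonded to N2, which carries the positive formal charge, and N2 is bonded to N7, which carries the negative one. N7 is bonded to C5, the carbonyl carbon, whose oxygen is O6. On the right stands an uncharged ring of five atoms. The new bond is C8-O6, and no bond is gone. O6 is now the ring oxygen, bonded to both C5 and C8. In the drawn ring, N7-C5 rises to a double bond and C5-O6 drops to a single bond. C8-N2 drops from a triple bond to a double bond.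

All energies are electronic energies in the gas phase; the geometries come from B3LYP-D3(BJ)/def2-SVP and stay the same at both levels; reaction energies are differences between the reactant and the product, each at its lowest located minimum. This step's reaction energy is -31.5 kcal/mol at B3LYP-D3(BJ)/def2-SVP and -40.4 kcal/mol at ωB97M-V/def2-TZVP: the reaction energy shifts by -8.9 kcal/mol. Among the 134 steps counted for this class, the shift has a median of -8.9 kcal/mol, eight of ten from -9.7 kcal/mol to -8.1 kcal/mol; this step is among those counted and lies inside that span. For a further step of this class, its reaction energy at B3LYP-D3(BJ)/def2-SVP less 8.9 kcal/mol stands for the one at ωB97M-V/def2-TZVP; the margin is 0.8 kcal/mol, as far as that span reaches from the median; such a margin covers the move from one level to the other and says nothing of the error left at the second. On this step -31.5 kcal/mol less 8.9 kcal/mol gives -40.4 kcal/mol, which is the value computed at ωB97M-V/def2-TZVP to the tenth.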